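Read as drawn, the step is `CO[C:9]([CH:5]=[CH2:8])=[CH2:3].O=C1C=C(Cl)C(=O)[CH:1]=[CH:7]1>>CO[C:9]1=[CH:5][CH2:8][C@@H:1]2C(=O)C(Cl)=CC(=O)[C@@H:7]2[CH2:3]1`. A methoxy group sits on C9, one of the two inner carbons of the diene, and C9 is bonded to C5 and C3. C3 and C8 are unsubstituted methylene ends. In the other partner, C1 and C7 each carry one hydrogen and each is bonded to a carbonyl carbon of the ring, while the chlorine stands on the ring's other carbon-carbon double bond. Two bonds must form, C8-C1 and C3-C7, and the reacting atoms make up a ring of six atoms. C5-C9 rises to a double bond. C8-C5, C9-C3 and C1-C7 each drop to a single bond. As drawn, from left to right, this step is a Diels-Alder reaction. The saddle point in the calculation is endo.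

How high is that saddle point, and from what is its height counted? Does the figure move with the level of theory, and with the medium? Barriers are counted from the separated molecules; unless something else is named they are given in electronic energy, in the gas phase, at ωB97M-V/def2-TZVP//B3LYP-D3(BJ)/def2-SVP. The calculation gives a barrier of 12.7 kcal/mol above the separated molecules, in electronic energy at ωB97M-V/def2-TZVP//B3LYP-D3(BJ)/def2-SVP in the gas phase.

The two partners also form a complex, and that minimum offers a second starting point. The same saddle point then carries a barrier of 18.5 kcal/mol above the complex of the two partners, in electronic energy at ωB97M-V/def2-TZVP//B3LYP-D3(BJ)/def2-SVP in the gas phase. How far apart do the two zeros lie at the level of the geometries? Counted from the complex of the two partners the barrier in electronic energy at B3LYP-D3(BJ)/def2-SVP in the gas phase is 8.9 kcal/mol higher than counted from the separated molecules. One caution: in a basis of this size each partner borrows the other's basis functions once the two are close, which lowers the complex and the transition state by a few kcal/mol against the separated molecules (basis-set superposition).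

What happens when the geometries stay and only the energy evaluation is replaced? The barrier in electronic energy above the separated molecules in the gas phase, always with the saddle point and the minima on both sides as optimised at B3LYP-D3(BJ)/def2-SVP, comes to 4.7 kcal/mol at B3LYP-D3(BJ)/def2-SVP, 9.6 kcal/mol at M06-2X/6-311+G(d,p), 2.5 kcal/mol at PBE0-D3(BJ)/def2-SVP, 13.7 kcal/mol at ωB97X-D/def2-TZVP and 12.7 kcal/mol at ωB97M-V/def2-TZVP. Each of these can be held against the geometry's own level. Taken in turn, from B3LYP-D3(BJ)/def2-SVP to M06-2X/6-311+G(d,p)//B3LYP-D3(BJ)/def2-SVP the barrier, counted from the separated molecules, rises by 4.9 kcal/mol; both barriers are in electronic energy in the gas phase. In the same comparison, from B3LYP-D3(BJ)/def2-SVP to PBE0-D3(BJ)/def2-SVP//B3LYP-D3(BJ)/def2-SVP the barrier, counted from the separated molecules, falls by 2.2 kcal/mol; both barriers are in electronic energy in the gas phase. Then, from B3LYP-D3(BJ)/def2-SVP to ωB97X-D/def2-TZVP//B3LYP-D3(BJ)/def2-SVP the barrier, counted from the separated molecules, rises by 9.0 kcal/mol; both barriers are in electronic energy in the gas phase.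

What does a continuum medium do to the count? Going from the gas phase to a conductor-like polarizable continuum model of toluene at B3LYP-D3(BJ)/def2-SVP, in electronic energy, moves the barrier, counted from the separated molecules, by 0.5 kcal/mol, which counts as about the same. Next, going from the gas phase to the SMD (solvation model based on density) continuum model of toluene at B3LYP-D3(BJ)/def2-SVP, in electronic energy, moves the barrier, counted from the separated molecules, by 0.4 kcal/mol, which counts as about the same. Last among the media, going from the gas phase to the SMD (solvation model based on density) continuum model of acetonitrile at B3LYP-D3(BJ)/def2-SVP, in electronic energy, moves the barrier, counted from the separated molecules, by 0.5 kcal/mol, which counts as about the same.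

Where does the step lead? The path has a reaction energy of -35.8 kcal/mol between the minima at the two ends of the path, in electronic energy at ωB97M-V/def2-TZVP//B3LYP-D3(BJ)/def2-SVP in the gas phase. The calculation also reports a reaction energy of -31.4 kcal/mol between the minima at the two ends of the path, in electronic energy at B3LYP-D3(BJ)/def2-SVP in the gas phase.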